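Which bonds have to change here? In `C[C@:9]12[C@@H](C(F)(F)F)[C@H]([N+](=O)[O-])[C@H:1]([CH:3]=[N:8]1)[N:5]=[N:6]2`, C9-N6 and N5-C1 break, and no new bond forms between atoms that stood apart. Look at what those two bonds hold. C9, N8, C3 and C1 belong to a six-membered ring, along with the carbon bearing the trifluoromethyl group and the carbon bearing the nitro group, and the N5-N6 unit bridges C1 and C9. Cut both links and the bridge leaves as `[N:5]#[N:6]`. What happens to the ring it leaves behind? C9-N8 rises to a double bond. C1-C3 rises to a double bond as well, and C3-N8 drops to a single bond. Meanwhile N6-N5 goes from a double bond to a triple bond. You end with `CC1=NC=C[C@@H]([N+](=O)[O-])[C@@H]1C(F)(F)F`, with the ring still six-membered.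

The saddle point of this step and the minima on both sides were optimised at B3LYP-D3(BJ)/def2-SVP, and every other level you meet today is a single point on those geometries. So what is open? How far does the barrier differ from level to level, and how far does the reaction energy? One convention comes in here: energies are given in electronic energy at B3LYP-D3(BJ)/def2-SVP in the gas phase, unless something else is named, and a barrier is counted from the reactant at its lowest located minimum.

Take the shifts in the barrier. Begin with a change of basis set alone: set against B3LYP-D3(BJ)/def2-SVP, B3LYP-D3(BJ)/def2-TZVP//B3LYP-D3(BJ)/def2-SVP lowers the barrier, counted from the reactant at its lowest located minimum, by 1.2 kcal/mol, both in electronic energy in the gas phase. Now change functional and basis set at once: set against B3LYP-D3(BJ)/def2-SVP, M06-2X/6-31G(d)//B3LYP-D3(BJ)/def2-SVP raises the barrier, counted from the reactant at its lowest located minimum, by 2.9 kcal/mol, both in electronic energy in the gas phase. Another pair of functional and basis set comes next: set against B3LYP-D3(BJ)/def2-SVP, PBE0-D3(BJ)/def2-TZVP//B3LYP-D3(BJ)/def2-SVP raises the barrier, counted from the reactant at its lowest located minimum, by 2.4 kcal/mol, both in electronic energy in the gas phase. Now keep the basis set of the geometry's level and change only the functional: set against B3LYP-D3(BJ)/def2-SVP, ωB97X-D/def2-SVP//B3LYP-D3(BJ)/def2-SVP raises the barrier, counted from the reactant at its lowest located minimum, by 4.5 kcal/mol, both in electronic energy in the gas phase. The final level has that same functional on a new basis set: set against B3LYP-D3(BJ)/def2-SVP, ωB97X-D/def2-TZVP//B3LYP-D3(BJ)/def2-SVP raises the barrier, counted from the reactant at its lowest located minimum, by 3.4 kcal/mol, both in electronic energy in the gas phase.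

And the barriers themselves? In the calculation, with the saddle point and the minima on both sides kept as optimised at B3LYP-D3(BJ)/def2-SVP, the barrier in electronic energy above the reactant at its lowest located minimum in the gas phase comes to 5.5 kcal/mol at B3LYP-D3(BJ)/def2-SVP, 4.3 kcal/mol at B3LYP-D3(BJ)/def2-TZVP, 8.4 kcal/mol at M06-2X/6-31G(d), 8.0 kcal/mol at PBE0-D3(BJ)/def2-TZVP, 10.0 kcal/mol at ωB97X-D/def2-SVP and 8.9 kcal/mol at ωB97X-D/def2-TZVP.

What about the end of the step, with the six-membered ring and the dinitrogen molecule apart? The calculation arrives at a -35.4 kcal/mol reaction energy in electronic energy between the separate, relaxed molecules of the two sides at B3LYP-D3(BJ)/def2-SVP in the gas phase. In the same order of levels, next stands a -41.2 kcal/mol reaction energy in electronic energy between the separate, relaxed molecules of the two sides at B3LYP-D3(BJ)/def2-TZVP//B3LYP-D3(BJ)/def2-SVP in the gas phase. Then comes a -33.1 kcal/mol reaction energy in electronic energy between the separate, relaxed molecules of the two sides at M06-2X/6-31G(d)//B3LYP-D3(BJ)/def2-SVP in the gas phase. The series goes on with a -31.3 kcal/mol reaction energy in electronic energy between the separate, relaxed molecules of the two sides at PBE0-D3(BJ)/def2-TZVP//B3LYP-D3(BJ)/def2-SVP in the gas phase. After that you have a -33.5 kcal/mol reaction energy in electronic energy between the separate, relaxed molecules of the two sides at ωB97X-D/def2-SVP//B3LYP-D3(BJ)/def2-SVP in the gas phase. Closing the series stands a -38.8 kcal/mol reaction energy in electronic energy between the separate, relaxed molecules of the two sides at ωB97X-D/def2-TZVP//B3LYP-D3(BJ)/def2-SVP in the gas phase.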